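I start with what is drawn. The reaction is `CC(C)[C:4]#[N+:6][O-:7].CO[C:3]#[CH:2]>>CO[c:3]1[c:4](C(C)C)[n:6][o:7][cH:2]1`, and this is the isopropyl member. The isopropyl group sits on C4. C4 is a reacting atom. It is triply bonded to N6, and N6 carries O7. N6 bears a formal plus and O7 a formal minus. The partner is `[CH:2]#[C:3]OC`. Its methoxy group sits on C3, and C2 carries a hydrogen. C3 and C2 are the two carbons of the triple bond. Two bonds form: C4-C3 and O7-C2. That closes the five-membered ring of `COc1conc1C(C)C`.

The second member starts from `COc1ccccc1[C:4]#[N+:6][O-:7]`, with the same partner. The one change is the group on C4: a 2-methoxyphenyl group replaces the isopropyl group. That change stands directly on an atom that gains a bond. The new bond joins C4 to the carbon with the methoxy group.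

What would that do? The forecaster reasoned that the 2-methoxyphenyl ring would conjugate with the carbon-nitrogen-oxygen unit. It reasoned that this would lower the empty orbital of that unit and strengthen its overlap with the filled orbital of the partner. The forecaster expected no such help from the isopropyl group. It also expected the branched isopropyl group to press against the methoxy group on C3 at the forming bond. The forecaster expected the 2-methoxyphenyl member to have the lower barrier. It guessed a definite size for the gap as well.

Here the level is ωB97M-V/def2-TZVP//B3LYP-D3(BJ)/def2-SVP in the gas phase, energies are told in electronic energy and a barrier is measured from the separated molecules, save where something else is named. The blind forecast that the 2-methoxyphenyl member would have the lower barrier does not hold: the barrier in electronic energy above the separated molecules at ωB97M-V/def2-TZVP//B3LYP-D3(BJ)/def2-SVP in the gas phase for the isopropyl member, 14.6 kcal/mol, is lower than that for the 2-methoxyphenyl member, 16.4 kcal/mol. On the size of the gap, the blind forecast of 1.5 kcal/mol for the gap by which the 2-methoxyphenyl member would lie below the other, both barriers taken in electronic energy above the separated molecules at ωB97M-V/def2-TZVP//B3LYP-D3(BJ)/def2-SVP in the gas phase, came out 3.3 kcal/mol too large. I fix the result from one member to the other. The calculation finds that the barrier in electronic energy above the separated molecules at ωB97M-V/def2-TZVP//B3LYP-D3(BJ)/def2-SVP in the gas phase of the 2-methoxyphenyl member lies 1.8 kcal/mol above that of the isopropyl member.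

Now I look inside each transition state. Charges are IAO charges and bond orders are Wiberg bond orders in the IAO basis, at B3LYP-D3(BJ)/def2-SVP. The transition state is early in both members. The varied group sits on C4, and the bond to ask about next is C4-C3. Then comes O7-C2, on the other side of the forming ring. Then the carbons that carry these bonds. The two members are about the same in the share of its change in bond order that C4-C3 has made, the share of its change in bond order that O7-C2 has made, the charge on C4, the charge on C3 and the charge on C2, all at the transition state.

That leaves O7, the atom that takes the new bond to C2. The charge on O7 at the transition state of the isopropyl member, -0.32 e, is more negative than that at the transition state of the 2-methoxyphenyl member, -0.29 e.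

Where does the step end? Both members end in the five-membered ring. The reaction energy in electronic energy between the separate, relaxed molecules of the two sides at ωB97M-V/def2-TZVP//B3LYP-D3(BJ)/def2-SVP in the gas phase for the 2-methoxyphenyl member, -84.9 kcal/mol, is higher than that for the isopropyl member, -87.4 kcal/mol.

One more pair of barriers stands beside the first. The barrier in electronic energy above the separated molecules at B3LYP-D3(BJ)/def2-SVP in the gas phase for the 2-methoxyphenyl member, 12.0 kcal/mol, is higher than that for the isopropyl member, 9.8 kcal/mol.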